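`O=c1o[cH:7][cH:6][cH:4][c:8]1F.CO[C:1]#[C:3]C>>CO[C:1]1=[C:3](C)[C@H:7]2OC(=O)[C@:8]1(F)[CH:4]=[CH:6]2`

`O=c1o[cH:7][cH:6][cH:4][c:8]1F.C[C:3]#[C:1]Br>>C[C:3]1=[C:1](Br)[C@:8]2(F)C(=O)O[C@H:7]1[CH:6]=[CH:4]2`

Read from left to right, both reactions drawn here are of one class: each is a Diels-Alder reaction of a 2-pyrone with an alkyne.

The only change between the two drawings is the group on C1 of the alkyne: a methoxy group in the methoxy member, a bromine atom in the bromo member. That group sits directly on an atom that gains a bond. Everything else is shared. The other alkyne carbon, C3, carries a methyl group in both. The partner is the same fluorinated pyrone, a six-membered ring with one ring oxygen, a carbonyl carbon beside it and four further ring carbons: C7, C6, C4 and C8, going round from the oxygen. C7, C6 and C4 each carry a hydrogen; C8 carries the fluorine and is bonded to the carbonyl carbon. C8 and C7 are the ends of the diene.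

Same bond changes in both members: C8-C1 forms, C7-C3 forms, and no bond breaks. In the ring, C8-C4 drops to a single bond, C6-C7 drops to a single bond and C4-C6 rises to a double bond. C1-C3 goes from triple to double. Each product is a bridged bicyclic lactone with C7 and C8 as bridgeheads, linked through C4-C6, through C1-C3, and through the ring oxygen and carbonyl carbon. The varied group stays on C1, bonded to the fluorine-bearing bridgehead C8; the methyl group stays on C3, bonded to C7.

Two barriers that lie 1.0 kcal/mol or less apart count as too close to call; both members' barriers are counted from the separated molecules; the barriers are given in electronic energy, in the gas phase; the energies at both levels rest on the geometries optimised at B3LYP-D3(BJ)/def2-SVP.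

At B3LYP-D3(BJ)/def2-SVP one finds a barrier of 16.1 kcal/mol for the methoxy member and of 18.1 kcal/mol for the bromo member, a gap of 2.0 kcal/mol with the methoxy member as the lower.

The methoxy member's barrier stands at 21.2 kcal/mol and the bromo member's at 22.8 kcal/mol at ωB97M-V/def2-TZVP, a gap of 1.6 kcal/mol with the methoxy member as the lower.

The change from B3LYP-D3(BJ)/def2-SVP to ωB97M-V/def2-TZVP moves the methoxy member's barrier by +5.1 kcal/mol and the bromo member's by +4.7 kcal/mol; taken as the bromo member's barrier less the methoxy member's, the gap is +2.0 kcal/mol at B3LYP-D3(BJ)/def2-SVP and +1.6 kcal/mol at ωB97M-V/def2-TZVP, a move of 0.4 kcal/mol.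

Among 533 counted pairs that 315 reactions of the class form, a gap moves by 0.6 kcal/mol in the median where a barrier moves by 4.6 kcal/mol (sizes alone), and by 1.4 kcal/mol or less in eight pairs of ten; among the 344 pairs with a called gap at B3LYP-D3(BJ)/def2-SVP the order is the same at ωB97M-V/def2-TZVP for 251, the other way round for 14 and too close to call for 79; this pair is one of those counted.

Where a further pair of the class comes in, the gap at ωB97M-V/def2-TZVP is usually found within 1.4 kcal/mol of the gap at B3LYP-D3(BJ)/def2-SVP; a barrier by itself moves by 4.6 kcal/mol in the median, at least twice as far as a gap (0.6 kcal/mol); these numbers leave aside how near either level comes to the truth.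

With 0.4 kcal/mol, the move of this pair's gap lies within the allowance of 1.4 kcal/mol; and the order stands: the lower barrier is the methoxy member's at B3LYP-D3(BJ)/def2-SVP and at ωB97M-V/def2-TZVP.

How often such an estimate holds was counted on some computed cases of the class; for further cases it may hold less often.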